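Two bonds have to be made in `N#CC[N:8]=[N+:7]=[N-:9].C[C:5]#[C:1]C1CCCC1>>C[c:5]1[n:9][n:7][n:8](CC#N)[c:1]1C1CCCC1`: N8-C1 and N9-C5. The drawing marks none as broken. N8 is the azide nitrogen that carries the cyanomethyl group, and N9 is the terminal nitrogen of the azide chain. C1 is the alkyne carbon bearing the cyclopentyl ring, and C5 is the alkyne carbon bearing the methyl group. C1 stays joined to C5, and N7 stays joined to N8 and N9. The product carries a ring of five atoms, with the methyl group and the cyclopentyl ring on neighbouring ring carbons and the cyanomethyl group on a ring nitrogen. As drawn, from left to right, this step is a 1,3-dipolar cycloaddition of an azide to an alkyne.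

Three questions stand open for this one saddle point. How high is the barrier? How far does that figure move when the energy is recalculated on identical geometries with other methods and basis sets? And what does a continuum solvent do to it? What follows is electronic energy at ωB97M-V/def2-TZVP on geometries from B3LYP-D3(BJ)/def2-SVP in the gas phase, with each barrier counted from the separated molecules, wherever nothing else is named. For the azide and the alkyne, the calculation gives a 19.1 kcal/mol barrier at ωB97M-V/def2-TZVP//B3LYP-D3(BJ)/def2-SVP in the gas phase, in electronic energy, above the separated molecules. That figure is one of several for the same saddle point. Level after level on the same structures (the saddle point and the minima on both sides, from B3LYP-D3(BJ)/def2-SVP), the barrier in electronic energy above the separated molecules in the gas phase reads 13.0 kcal/mol at B3LYP-D3(BJ)/def2-SVP, 18.9 kcal/mol at B3LYP/6-31G(d), 16.7 kcal/mol at B3LYP-D3(BJ)/def2-TZVP, 21.1 kcal/mol at ωB97X-D/def2-TZVP and 19.1 kcal/mol at ωB97M-V/def2-TZVP.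

The level that supplied the geometries serves as the reference for three comparisons. One comparison keeps the functional and swaps the basis set: in electronic energy in the gas phase, the change from B3LYP-D3(BJ)/def2-SVP to B3LYP-D3(BJ)/def2-TZVP//B3LYP-D3(BJ)/def2-SVP raises the barrier, counted from the separated molecules, by 3.7 kcal/mol. A second comparison changes the method and the basis set at once: in electronic energy in the gas phase, the change from B3LYP-D3(BJ)/def2-SVP to B3LYP/6-31G(d)//B3LYP-D3(BJ)/def2-SVP raises the barrier, counted from the separated molecules, by 5.9 kcal/mol. A third comparison also changes both: in electronic energy in the gas phase, the change from B3LYP-D3(BJ)/def2-SVP to ωB97X-D/def2-TZVP//B3LYP-D3(BJ)/def2-SVP raises the barrier, counted from the separated molecules, by 8.1 kcal/mol.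

Solvent comes last, with two continuum models for each of two media. For the first medium, at B3LYP-D3(BJ)/def2-SVP, in electronic energy, a conductor-like polarizable continuum model of acetonitrile in place of the gas phase raises the barrier, counted from the separated molecules, by 2.2 kcal/mol, and at B3LYP-D3(BJ)/def2-SVP, in electronic energy, the SMD (solvation model based on density) continuum model of acetonitrile in place of the gas phase raises the barrier, counted from the separated molecules, by 1.7 kcal/mol. For the other medium, at B3LYP-D3(BJ)/def2-SVP, in electronic energy, a conductor-like polarizable continuum model of toluene in place of the gas phase raises the barrier, counted from the separated molecules, by 1.3 kcal/mol, and at B3LYP-D3(BJ)/def2-SVP, in electronic energy, the SMD (solvation model based on density) continuum model of toluene in place of the gas phase moves the barrier, counted from the separated molecules, by 0.7 kcal/mol: the two values count as about the same.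

Where does the step lead once the saddle point is passed? It ends in the ring product. The step has a reaction energy of -67.2 kcal/mol at B3LYP-D3(BJ)/def2-SVP in the gas phase, in electronic energy, between the minima at the two ends of the path. The path has a reaction energy of -69.2 kcal/mol at ωB97M-V/def2-TZVP//B3LYP-D3(BJ)/def2-SVP in the gas phase, in electronic energy, between the minima at the two ends of the path.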